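Bonds to make and bonds to change, by atom label: `COC(=O)[C:8](=[CH2:4])/[CH:1]=[CH:5]/COC/[CH:7]=[CH:6]/C>>COC(=O)[C:8]1=[CH:1][C@@H:5]2COC[C@@H:7]2[C@@H:6](C)[CH2:4]1`. The step drawn here, read from left to right, is an intramolecular Diels-Alder reaction.

C4-C6 and C5-C7 are the two bonds to make, each joining an end of the diene to a carbon of the other alkene. Nothing breaks outright. C4-C8, C1-C5 and C6-C7 each drop to a single bond, and C8-C1 rises to a double bond.

The reactant is one open chain that carries both partners. Its diene runs C4, C8, C1, C5: C4 is a bare methylene end, C8 bears the methyl ester group, C1 bears one hydrogen, and C5 bears one hydrogen and the tether. The other alkene is C6-C7: C6 bears a methyl group and one hydrogen, C7 bears one hydrogen and the tether. The tether runs from C5 through a methylene, an ether oxygen and a second methylene to C7, three atoms in all, so C5 and C7 already share a chain in the reactant. C1-C5 and C6-C7 are both trans as drawn.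

The product has a new six-membered carbocycle made of C4, C8, C1, C5, C7 and C6, and a new five-membered ring made of C5, C7, the two methylenes and the oxygen, the two rings sharing C5-C7. Its one ring double bond is C8-C1, with the ester group on C8. C4 is now a ring methylene, C6 keeps its methyl group, and C5, C6 and C7 are drawn as stereocentres, each with one hydrogen.

Barriers from the reactant at its lowest located minimum, in electronic energy, in the gas phase, on geometries optimised at B3LYP-D3(BJ)/def2-SVP. This step's barrier is 26.9 kcal/mol at B3LYP/def2-SVP and 19.5 kcal/mol at B3LYP-D3(BJ)/def2-SVP: it moves by -7.4 kcal/mol. In its class, 329 steps computed alike, the same change comes to -7.3 kcal/mol in the median and to between -9.0 kcal/mol and -4.6 kcal/mol in eight of ten: this step lies inside that span. In eight of ten or more of these steps the class's median, added to the barrier at B3LYP/def2-SVP, gave the barrier at B3LYP-D3(BJ)/def2-SVP to within 2.7 kcal/mol: on a next step of the class computed alike allow for that much. Tried on this step: 19.6 kcal/mol expected, 19.5 kcal/mol found at B3LYP-D3(BJ)/def2-SVP: off by 0.1 kcal/mol, inside the allowance.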